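`O=[C:6]1C[NH:5]1.O=[c:7]1[nH][c:2]1=O`

Four atoms carry every change in this step: C6, N5, C2 and C7, and at the saddle point they form a ring of four atoms. What has to be known about them before any energy is asked for? One partner is `O=[C:6]1C[NH:5]1`, a three-membered ring in which N5 is bonded to the carbonyl carbon C6. The other is `O=[c:7]1[nH][c:2]1=O`, again a three-membered ring, in which the two carbonyl carbons C7 and C2 are bonded to each other and both to the ring nitrogen. The product is `O=[C:6]1C[NH:5][C:2](=O)N[C:7]1=O`, a six-membered ring. Reading the drawn structures, N5-C6 breaks and C7-C2 breaks, while C7-C6 forms and N5-C2 forms. Each small ring is thereby opened and the two are joined into one.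

A barrier is always a barrier by some convention, and that has to be fixed before anything else: energies are given in electronic energy at B3LYP-D3(BJ)/def2-SVP in the gas phase, unless something else is named, and a barrier is counted from the separated molecules. The saddle point and the minima on both sides were optimised at B3LYP-D3(BJ)/def2-SVP, and each other level is a single point on those structures.

How much does the number move when the level is changed? Which way does it go? Take the nearest name to begin with: set against B3LYP-D3(BJ)/def2-SVP, B3LYP/def2-SVP//B3LYP-D3(BJ)/def2-SVP raises the barrier, counted from the separated molecules, by 5.5 kcal/mol, both in electronic energy in the gas phase. Then comes the level that differs in both parts of its name: set against B3LYP-D3(BJ)/def2-SVP, ωB97M-V/def2-TZVP//B3LYP-D3(BJ)/def2-SVP raises the barrier, counted from the separated molecules, by 2.6 kcal/mol, both in electronic energy in the gas phase.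

What, then, are the heights themselves? For the starting level the calculation finds a barrier of 29.4 kcal/mol in electronic energy above the separated molecules at B3LYP-D3(BJ)/def2-SVP in the gas phase. The single point next in line yields a barrier of 34.9 kcal/mol in electronic energy above the separated molecules at B3LYP/def2-SVP//B3LYP-D3(BJ)/def2-SVP in the gas phase. The remaining single point comes out as a barrier of 32.0 kcal/mol in electronic energy above the separated molecules at ωB97M-V/def2-TZVP//B3LYP-D3(BJ)/def2-SVP in the gas phase.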